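I start with what is drawn. `[CH2:4]=[N+:5]=[N-:7]` is a chain of three heavy atoms, C4, N5 and N7, with two hydrogens on C4. It has a formal plus on N5 and a formal minus on N7. `C/[CH:8]=[CH:1]/CO` has one double bond, between C8 and C1. C8 bears a methyl group. C1 bears a hydroxymethyl group, with its oxygen one carbon away from C1. The two groups stand trans across the double bond.

What has to happen? The ends of the chain, C4 and N7, must each bond to one alkene carbon, so a ring of five atoms closes. There are two ways to lay the chain across the double bond, and I take path 2 first. In path 2, C4-C1 forms and N7-C8 forms: `[CH2:4]=[N+:5]=[N-:7].C/[CH:8]=[CH:1]/CO>>C[C@H:8]1[N:7]=[N:5][CH2:4][C@@H:1]1CO`. In path 1, C4-C8 forms and N7-C1 forms: `[CH2:4]=[N+:5]=[N-:7].C/[CH:8]=[CH:1]/CO>>C[C@@H:8]1[CH2:4][N:5]=[N:7][C@H:1]1CO`. In both, the bond between C1 and C8 drops to a single bond, and so does C4-N5. The ring of `C[C@H:8]1[N:7]=[N:5][CH2:4][C@@H:1]1CO` runs C8, N7, N5, C4, C1. The ring of `C[C@@H:8]1[CH2:4][N:5]=[N:7][C@H:1]1CO` runs C8, C4, N5, N7, C1. Each ring holds a double bond between N5 and N7. The atoms that change are the same, and only the partners differ.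

Which way should the chain lie? The forecaster reasoned that C4 would be the nucleophilic end of the chain. It reasoned that N7 would be the electrophilic end. The forecaster thought that the electron-poor alkene carbon would settle the orientation. The methyl group was expected to leave C1 relatively poor, which is probably mistaken, since a methyl on C8 pushes π density toward C1. The forecaster argued that the oxygen of the hydroxymethyl group would make C1 poorer still, which is probably also mistaken, since the oxygen's pull tends to leave the far carbon, C8, the poorer in π density. Both supposed effects were expected to point the same way, with C4 bonding to C1. The forecaster expected that path 2 would have the lower barrier.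

What follows is electronic energy at ωB97M-V/def2-TZVP on geometries from B3LYP-D3(BJ)/def2-SVP in the gas phase wherever nothing else is named, with each barrier counted from the separated molecules. The blind forecast that path 2 would have the lower barrier does not hold: the barrier in electronic energy above the separated molecules at ωB97M-V/def2-TZVP//B3LYP-D3(BJ)/def2-SVP in the gas phase on path 1, 17.4 kcal/mol, and that on path 2, 17.6 kcal/mol, are about the same.

I move on to the saddle points, and I need a yardstick for them. Charges are IAO charges and bond orders are Wiberg bond orders in the IAO basis, at B3LYP-D3(BJ)/def2-SVP. At each transition state the reacting atoms form a ring of five atoms. C4-C1 has made 36% of its change in bond order at the transition state of path 2, and N7-C8 has made 30% of its change in bond order. Now the same two roles on path 1. C4-C8 has made 36% of its change in bond order at the transition state of path 1, and N7-C1 has made 28% of its change in bond order. I place both saddle points on the reaction coordinate: the transition state is early in both paths.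

Now I set the two barriers side by side. The barrier in electronic energy above the separated molecules at ωB97M-V/def2-TZVP//B3LYP-D3(BJ)/def2-SVP in the gas phase of path 2 and that of path 1 lie 0.2 kcal/mol apart, which counts as about the same. Path 1 and path 2 lie too close to name a winner.

I compare the ends of the chain next. The two paths are about the same in the charge on C4 and the charge on N7, all at the transition state. Then I turn to the alkene carbons. On path 2 they show a charge of -0.17 e on C1 at the transition state of path 2 and a charge of -0.16 e on C8. On path 1 they show a charge of -0.18 e on C1 at the transition state of path 1 and a charge of -0.13 e on C8.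

Now the two products. The reaction energy in electronic energy between the separate, relaxed molecules of the two sides at ωB97M-V/def2-TZVP//B3LYP-D3(BJ)/def2-SVP in the gas phase on path 1, -40.8 kcal/mol, is lower than that on path 2, -39.4 kcal/mol.

One check remains, on the geometries' own level. The barrier in electronic energy above the separated molecules at B3LYP-D3(BJ)/def2-SVP in the gas phase on path 1, 13.2 kcal/mol, and that on path 2, 14.1 kcal/mol, are about the same.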